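`c1ccc(C[C:1]2=[CH:5][CH2:7][S:3][CH:6]=[CH:8]2)cc1`

The ring in this case holds six atoms and one substituent, a benzyl group on C1. C1 is doubly bonded to C5 and singly bonded to C8. The sulfur atom S3 has two ring neighbours: the saturated carbon C7, which is joined to C5, and C6, which is doubly bonded to C8. The step as drawn is `c1ccc(C[C:1]2=[CH:5][CH2:7][S:3][CH:6]=[CH:8]2)cc1>>c1ccc(C/[C:1](=[CH:8]/[CH:6]=[S:3])[CH:5]=[CH2:7])cc1`. As drawn, from left to right, this step is a six-electron ring opening of a 2H-thiopyran, in which the bond from sulfur to the saturated ring carbon breaks, to an open-chain thiocarbonyl compound with a cis middle double bond. Read from the two structures, S3-C7 breaks, C7-C5 rises to a double bond, and C5-C1 drops to a single bond. C1-C8 rises to a double bond, C8-C6 drops to a single bond, and S3-C6 rises to a double bond.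

The forecaster reasoned that a thioaldehyde end would carry a high energy, so the opening should be clearly uphill. The forecaster assumed that the benzyl group would act as a spectator. The forecaster argued that the barrier would have to exceed the reaction energy. It reasoned that the forward barrier would equal that reaction energy plus a reverse barrier for closing the open form.

For the energies that follow, unless something else is named, barriers are counted from the reactant at its lowest located minimum and given in electronic energy, in the gas phase, at ωB97M-V/def2-TZVP//B3LYP-D3(BJ)/def2-SVP. The calculation gives a 32.2 kcal/mol barrier in electronic energy above the reactant at its lowest located minimum at ωB97M-V/def2-TZVP//B3LYP-D3(BJ)/def2-SVP in the gas phase. The blind forecast of 31.0 kcal/mol for the barrier in electronic energy above the reactant at its lowest located minimum at ωB97M-V/def2-TZVP//B3LYP-D3(BJ)/def2-SVP in the gas phase turned out 1.2 kcal/mol too low, which counts as a hit.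

Zero-point energy comes next, with a 31.0 kcal/mol barrier in electronic energy with zero-point energy above the reactant at its lowest located minimum at ωB97M-V/def2-TZVP//B3LYP-D3(BJ)/def2-SVP in the gas phase. The enthalpy of activation is the heat content of the saddle point minus that of the reactant, with zero-point and thermal energies included at constant pressure. For this saddle point the enthalpy term appears as a 31.0 kcal/mol barrier in enthalpy above the reactant at its lowest located minimum at ωB97M-V/def2-TZVP//B3LYP-D3(BJ)/def2-SVP in the gas phase. Free energy in the harmonic treatment comes to a 30.6 kcal/mol barrier in free energy (harmonic, 1 atm) above the reactant at its lowest located minimum at ωB97M-V/def2-TZVP//B3LYP-D3(BJ)/def2-SVP in the gas phase. Treating the low modes after Grimme brings a 30.8 kcal/mol barrier in free energy (low modes after Grimme, 1 atm) above the reactant at its lowest located minimum at ωB97M-V/def2-TZVP//B3LYP-D3(BJ)/def2-SVP in the gas phase. In the other standard state the two appear as a 30.6 kcal/mol barrier in free energy (harmonic, 1 M) above the reactant at its lowest located minimum at ωB97M-V/def2-TZVP//B3LYP-D3(BJ)/def2-SVP in the gas phase and a 30.8 kcal/mol barrier in free energy (low modes after Grimme, 1 M) above the reactant at its lowest located minimum at ωB97M-V/def2-TZVP//B3LYP-D3(BJ)/def2-SVP in the gas phase.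

All of these figures start from the reactant at its lowest located minimum. The minimum at the reactant end of the path is a starting point of its own. Back in electronic energy, the count from that minimum yields a 32.3 kcal/mol barrier in electronic energy above the minimum at the reactant end of the path at ωB97M-V/def2-TZVP//B3LYP-D3(BJ)/def2-SVP in the gas phase.

The step has a 19.3 kcal/mol reaction energy in electronic energy between the reactant and the product, each at its lowest located minimum at ωB97M-V/def2-TZVP//B3LYP-D3(BJ)/def2-SVP in the gas phase. The blind forecast of 17.0 kcal/mol for the reaction energy in electronic energy between the reactant and the product, each at its lowest located minimum at ωB97M-V/def2-TZVP//B3LYP-D3(BJ)/def2-SVP in the gas phase turned out 2.3 kcal/mol too low. The path has a 27.2 kcal/mol reaction energy in electronic energy between the minima at the two ends of the path at ωB97M-V/def2-TZVP//B3LYP-D3(BJ)/def2-SVP in the gas phase. The calculation also shows a 21.3 kcal/mol reaction energy in electronic energy between the minima at the two ends of the path at B3LYP-D3(BJ)/def2-SVP in the gas phase.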